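The fluoro member: `C=C/[CH:5]=[CH:3]\[CH:4]=[CH:6]/[CH2:1]F>>C=C[CH2:5]/[CH:3]=[CH:4]\[CH:6]=[CH:1]\F`

The 4-fluorophenyl member: `C=C/[CH:5]=[CH:3]\[CH:4]=[CH:6]/[CH2:1]c1ccc(F)cc1>>C=C[CH2:5]/[CH:3]=[CH:4]\[CH:6]=[CH:1]\c1ccc(F)cc1`

Each of the two reactions drawn here, read from left to right, is a [1,5]-sigmatropic hydrogen shift.

The two structures differ in one group, the substituent on C1: a fluorine atom in the fluoro member, and in the 4-fluorophenyl member a benzene ring joined to C1 through one ring carbon and bearing fluorine at the ring position opposite that link. Each reactant is an open chain of seven carbons with three conjugated double bonds: a terminal vinyl group is attached to C5, C5 is double-bonded to C3, C3 is joined to C4, C4 is double-bonded to C6, and C6 is joined to C1. C1 is a saturated carbon bearing the varied group and two hydrogens, one of them H1. In both reactions H1-C5 forms and H1-C1 breaks. C6-C4 drops to a single bond and C3-C5 drops to a single bond; C1-C6 rises to a double bond and C4-C3 rises to a double bond. The varied group stands directly on C1, the carbon whose bond to H1 breaks. In each product C5 is a methylene carbon between the vinyl group and C3, and a conjugated diene runs from C3 through C4 and C6 to C1, which bears the varied group and one hydrogen.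

Which barrier is the lower is said only for gaps over 1.0 kcal/mol; the kind of energy and the medium stay the same throughout: electronic energy, in the gas phase; both members' barriers are counted from the reactant at its lowest located minimum; the geometries come from B3LYP-D3(BJ)/def2-SVP for both levels.

At B3LYP-D3(BJ)/def2-SVP, the fluoro member has a barrier of 37.2 kcal/mol and the 4-fluorophenyl member one of 35.9 kcal/mol, a gap of 1.3 kcal/mol with the 4-fluorophenyl member as the lower.

The fluoro member's barrier stands at 38.7 kcal/mol and the 4-fluorophenyl member's at 39.0 kcal/mol at ωB97M-V/def2-TZVP, a gap of 0.3 kcal/mol: too close to call.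

Between B3LYP-D3(BJ)/def2-SVP and ωB97M-V/def2-TZVP the two barriers move by +1.5 kcal/mol (the fluoro member) and +3.1 kcal/mol (the 4-fluorophenyl member); the gap between the two, counted as the 4-fluorophenyl member's barrier less the fluoro member's, changes from -1.3 kcal/mol to +0.3 kcal/mol, by 1.6 kcal/mol.

With 146 pairs of 105 reactions of this class counted, barriers move by 2.5 kcal/mol in the median, gaps by 0.6 kcal/mol, each taken without its sign; in eight of ten pairs the gap moves by 0.9 kcal/mol at most; of the 58 pairs whose gap is called at B3LYP-D3(BJ)/def2-SVP, the order at ωB97M-V/def2-TZVP is the same in 43, the reverse in none and too close to call in 15; this pair is one of those counted.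

When a further pair of the class is taken up, the gap at ωB97M-V/def2-TZVP is usually found within 0.9 kcal/mol of the gap at B3LYP-D3(BJ)/def2-SVP; a single barrier is another matter: its median move, 2.5 kcal/mol, is at least twice the gap's, 0.6 kcal/mol; none of these numbers says how accurate either level is.

With 1.6 kcal/mol, the move of this pair's gap lies beyond the allowance of 0.9 kcal/mol; the 4-fluorophenyl member has the lower barrier at B3LYP-D3(BJ)/def2-SVP; at ωB97M-V/def2-TZVP the two are too close to call.

How often such an estimate holds was counted on some computed cases of the class; for further cases it may hold less often.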